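Start with what is drawn. The diene `[CH2:1]=[CH:3]/[CH:9]=[CH:8]/C` has four carbons in its conjugated chain, C1, C3, C9 and C8. C1 is a plain methylene end, while C8 carries a methyl group. The partner `[CH2:6]=[CH:5]C(=O)OC` has one carbon-carbon double bond, C5-C6. The methyl ester group sits on C5, and C6 is a methylene end. In the product `COC(=O)[C@@H:5]1[CH2:1][CH:3]=[CH:9][C@H:8](C)[CH2:6]1` a six-membered ring has closed. C1-C5 forms and C8-C6 forms. C3-C9 rises to a double bond. C1-C3 drops to a single bond, C9-C8 drops to a single bond, and C5-C6 drops to a single bond. The ester-bearing carbon is thus joined to the bare end of the diene, and the methyl-bearing carbon to the bare end of the acrylate. At the saddle point the reacting atoms form a ring of six atoms, and the path treated is the endo one with the ester carbonyl group s-cis to the C5-C6 double bond.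

How high is the hill? The forecaster reasoned that the methyl group should feed electron density into the diene, which it thought would help against a partner made electron-poor by its ester. It reasoned that this pairing of ends would keep the barrier reasonably low for a simple alkyl diene with an acrylate. The forecaster expected a strong release of energy because two pi bonds would be traded for two sigma bonds.

Before any energy, the convention: the level is ωB97M-V/def2-TZVP//B3LYP-D3(BJ)/def2-SVP in the gas phase and the energies are given in electronic energy, unless something else is named; a barrier is counted from the separated molecules. For this cycloaddition the calculation finds a barrier in electronic energy above the separated molecules at ωB97M-V/def2-TZVP//B3LYP-D3(BJ)/def2-SVP in the gas phase that comes to 17.3 kcal/mol. The blind forecast of 17.0 kcal/mol for the barrier in electronic energy above the separated molecules at ωB97M-V/def2-TZVP//B3LYP-D3(BJ)/def2-SVP in the gas phase came out 0.3 kcal/mol too low, which counts as a hit. On the energy of the whole step, the blind forecast of -40.0 kcal/mol for the reaction energy in electronic energy between the separate, relaxed molecules of the two sides at ωB97M-V/def2-TZVP//B3LYP-D3(BJ)/def2-SVP in the gas phase came out 5.2 kcal/mol too high.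

That barrier is one of several numbers for the same saddle point. With the vibrations at rest counted in, going from electronic energy to electronic energy with zero-point energy at B3LYP-D3(BJ)/def2-SVP in the gas phase raises the barrier, counted from the separated molecules, by 2.0 kcal/mol. The next kind is a barrier in enthalpy above the separated molecules at ωB97M-V/def2-TZVP//B3LYP-D3(BJ)/def2-SVP in the gas phase that comes to 18.3 kcal/mol. Then comes the free energy, where the saddle point stands at a barrier in free energy (harmonic, 1 atm) above the separated molecules at ωB97M-V/def2-TZVP//B3LYP-D3(BJ)/def2-SVP in the gas phase that comes to 32.6 kcal/mol. Changing the standard state, the computed value is a barrier in free energy (harmonic, 1 M) above the separated molecules at ωB97M-V/def2-TZVP//B3LYP-D3(BJ)/def2-SVP in the gas phase that comes to 30.7 kcal/mol.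

One refinement remains, and it concerns the soft vibrations. In the treatment after Grimme the entropy of each vibration lies between that of a harmonic oscillator and that of a free rotor, closer to the rotor the softer the vibration is, while zero-point energy and enthalpy stay harmonic. Handled this way, the same saddle point has a barrier in free energy (low modes after Grimme, 1 atm) above the separated molecules at ωB97M-V/def2-TZVP//B3LYP-D3(BJ)/def2-SVP in the gas phase that comes to 33.1 kcal/mol.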